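`[N-:6]=[N+:2]=[O:7].COC(=O)O[CH:5]=[CH2:3]`

Five atoms make up the ring in which the bonds change, O7, N2, N6, C5 and C3, in the reaction `[N-:6]=[N+:2]=[O:7].COC(=O)O[CH:5]=[CH2:3]>>COC(=O)O[C@H:5]1[N:6]=[N:2][O:7][CH2:3]1`. Three of them come from nitrous oxide, an open chain with N2 in the middle, joined by double bonds to N6 and to O7. As drawn, N6 carries the formal negative charge, N2 carries the formal positive charge, and O7 is neutral. The other two atoms are the alkene carbons of methyl vinyl carbonate. C3 is the methylene end, with two hydrogens and no other group. C5 carries one hydrogen and an oxygen of the carbonate, whose carbonyl carbon holds a methoxy group on its other side. The two ends of the chain add across the alkene: O7-C3 forms at the methylene end, and N6-C5 forms at the carbon that bears the carbonate oxygen. In the same step, O7-N2 drops to a single bond and C3-C5 drops to a single bond. The product has a new ring of five atoms and no formal charges: C3 now bears O7, and C5 now bears N6.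

This reaction's class has a card (a summary in numbers, counted over reactions of one class), which rests on 33 reactions of our own computing; each is, as drawn, a 1,3-dipolar cycloaddition of nitrous oxide to an alkene; without exception they pair nitrous oxide with N-allylmaleimide, or a monosubstituted or 1,1-disubstituted alkene; of each the card counts the path that bonds the substituted carbon of the alkene to the nitrogen end of the dipole. Electronic energies throughout, at ωB97M-V/def2-TZVP//B3LYP-D3(BJ)/def2-SVP in the gas phase; barriers are measured from the separated molecules. Half of the card's barriers lie under 28.8 kcal/mol, half over it; the middle eight tenths reach from 27.2 kcal/mol to 31.8 kcal/mol. Estimating each member by the median of all the others gives a mean absolute error of 1.6 kcal/mol, and 73% of the members come out within two kcal/mol. Made without this reaction, the estimate is 28.8 kcal/mol. Calculated, this reaction's barrier is 33.2 kcal/mol. Among the card's barriers this one lies over the upper end of the span that holds eight of ten. By 4.4 kcal/mol the estimate is too low: a miss larger than the card's mean error, 1.6 kcal/mol. At the saddle point, eight of ten of the card's reactions show O7-C3 at 1.97 Å to 2.07 Å; estimate 2.01 Å, calculation 2.03 Å; eight of ten of the card's reactions show N6-C5 at 2.02 Å to 2.07 Å; estimate 2.05 Å, calculation 2.02 Å.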